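Let us start with what stands on the board. The four-carbon partner is the diene `CO[C:2]([CH:6]=[CH2:4])=[CH2:9]`. A methoxy group sits on C2, the methylene end C9 is bonded to C2, and C6 links C2 to the other methylene end, C4. The second molecule is the aldehyde `COC(=O)C[CH:7]=[O:5]`. Its carbon C7 is double bonded to O5 and carries a methylene group that leads on to a methyl ester.

We can join these ends in two ways, and two bonds form either way. Join C4 to C7 and C9 to O5, and we have the para connection, drawn here for the endo para path: `CO[C:2]([CH:6]=[CH2:4])=[CH2:9].COC(=O)C[CH:7]=[O:5]>>COC(=O)C[C@@H:7]1[CH2:4][CH:6]=[C:2](OC)[CH2:9][O:5]1`. Join C9 to C7 and C4 to O5, and we have the meta connection, drawn here for the endo meta path: `CO[C:2]([CH:6]=[CH2:4])=[CH2:9].COC(=O)C[CH:7]=[O:5]>>COC(=O)C[C@@H:7]1[CH2:9][C:2](OC)=[CH:6][CH2:4][O:5]1`. Each connection comes as an endo path and an exo path, so four paths leave this one pair of molecules, and in each the reacting atoms form a ring of six atoms at the transition state. On the para paths C6-C2 rises to a double bond, while C4-C6, C2-C9 and C7-O5 each drop to a single bond.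

What would we look for at the board? The forecaster reasoned that the methoxy oxygen would push density onto C9 and that C9 would be the most electron-rich site. It reasoned that C7 would be the electrophilic end of the aldehyde and O5 the nucleophilic end. The forecaster expected that joining C9 to C7 would align the polarities, and that the para pairing would mismatch them by sending the poorer terminus C4 onto C7. It reasoned that the endo arrangement would gain attractive contact from the ester chain. The forecaster expected that each endo barrier would lie slightly below its exo partner, and that the gap between meta and para would exceed the gap between endo and exo.

Here the level is ωB97M-V/def2-TZVP//B3LYP-D3(BJ)/def2-SVP in the gas phase, energies are told in electronic energy and a barrier is measured from the separated molecules, save where something else is named. The blind forecast that the barriers would rise in the order the endo meta path, the exo meta path, the endo para path and the exo para path holds as far as the calculation tells them apart: in rising order of the barrier in electronic energy above the separated molecules at ωB97M-V/def2-TZVP//B3LYP-D3(BJ)/def2-SVP in the gas phase: the endo meta path, 20.5 kcal/mol, and the exo meta path, 21.3 kcal/mol, about the same; the endo para path, 28.3 kcal/mol, and the exo para path, 28.5 kcal/mol, about the same.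

Let us take the two meta paths side by side. The barrier in electronic energy above the separated molecules at ωB97M-V/def2-TZVP//B3LYP-D3(BJ)/def2-SVP in the gas phase of the endo meta path and that of the exo meta path lie 0.8 kcal/mol apart, which counts as about the same. For this pair, the endo meta path and the exo meta path lie too close to name a winner. Now we cross the fork along the endo members, where the barrier in electronic energy above the separated molecules at ωB97M-V/def2-TZVP//B3LYP-D3(BJ)/def2-SVP in the gas phase of the endo para path lies 7.8 kcal/mol above that of the endo meta path. Each path ends at its product, and in rising order of the reaction energy in electronic energy between the separate, relaxed molecules of the two sides at ωB97M-V/def2-TZVP//B3LYP-D3(BJ)/def2-SVP in the gas phase: the endo meta path, -30.0 kcal/mol, and the exo meta path, -30.0 kcal/mol, and the endo para path, -29.3 kcal/mol, and the exo para path, -29.3 kcal/mol, about the same.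

Next we go to the saddle points, and for what we read there, bond orders are Wiberg bond orders in the IAO basis and charges are IAO charges, at B3LYP-D3(BJ)/def2-SVP. We begin with the shared feature: the transition state is central in all four paths. Turning to the new bonds on the endo para path, C4-C7 has made 53% of its change in bond order at the transition state of the endo para path, and C9-O5 has made 35% of its change in bond order. C4-C7 is further along than C9-O5 at the transition state of the endo para path. On the exo para path, C4-C7 has made 52% of its change in bond order at the transition state of the exo para path, and C9-O5 has made 36% of its change in bond order. We switch connection now: on the endo meta path, C9-C7 has made 55% of its change in bond order at the transition state of the endo meta path, and C4-O5 has made 27% of its change in bond order. For that pair of bonds, C9-C7 is further along than C4-O5 at the transition state of the endo meta path. The exo meta path gives us its own pair, where C9-C7 has made 55% of its change in bond order at the transition state of the exo meta path, and C4-O5 has made 27% of its change in bond order. Here too, C9-C7 is further along than C4-O5 at the transition state of the exo meta path.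

Let us write the carbon charges beside each other. The endo meta path has a charge of -0.35 e on C9 at the transition state of the endo meta path, a charge of -0.14 e on C4 and a charge of 0.18 e on C7. The endo para path has a charge of -0.28 e on C4 at the transition state of the endo para path, a charge of -0.20 e on C9 and a charge of 0.16 e on C7. That leaves the aldehyde oxygen, and in rising order of the charge on O5 at the transition state: the exo meta path, -0.51 e, and the endo meta path, -0.50 e, about the same; the exo para path, -0.46 e, and the endo para path, -0.45 e, about the same.

Does the charge on O5 go along with the barrier here?

Among the four paths, in every pair that differs in both, the lower barrier in electronic energy above the separated molecules at ωB97M-V/def2-TZVP//B3LYP-D3(BJ)/def2-SVP in the gas phase goes with the more negative charge on O5 at the transition state.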